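I start from the drawing: `c1ccc(/[CH:7]=[CH:4]/[CH2:5][S:6][C:9]#[N:3])nc1>>c1ccc([C@H:7]([N:3]=[C:9]=[S:6])[CH:4]=[CH2:5])nc1`. On the left, C7 carries the pyridine ring and is one end of the alkene, with C4 as the other end. C5 is a methylene next to C4, and it holds S6. S6 holds C9, and C9 ends in N3: that is the cyano group. On the right, C7 still carries the ring and a hydrogen, and now N3 sits on it as well. S6 is the terminal atom of the chain N3, C9, S6. C4 and C5 make a vinyl end.

I go through the bonds. N3-C7 forms. S6-C5 breaks. C9-S6 rises to a double bond. C5-C4 rises to a double bond. C4-C7 drops to a single bond. N3-C9 is triple on the left and double on the right. At the transition state the reacting atoms form a ring of six atoms: N3, C9, S6, C5, C4, C7. As drawn, from left to right, this step is a [3,3]-sigmatropic rearrangement of an allylic cyanate or thiocyanate to an isocyanate or isothiocyanate.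

Now I ask what I cannot draw. How high is the saddle point? From which point do I count? How far does the number move when I change the level on the same geometries? Does a surrounding medium shift it? And where does the step end, relative to where it began?

I fix my terms now: unless something else is named, an energy here is an electronic energy at ωB97M-V/def2-TZVP on geometries from B3LYP-D3(BJ)/def2-SVP in the gas phase and a barrier is counted from the reactant at its lowest located minimum. On that count the calculation gives a barrier that comes to 27.1 kcal/mol in electronic energy above the reactant at its lowest located minimum at ωB97M-V/def2-TZVP//B3LYP-D3(BJ)/def2-SVP in the gas phase.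

One molecule goes in here, on its own. I take the minimum at the reactant end of the path as a starting point of its own. From there the calculation has a barrier that comes to 27.1 kcal/mol in electronic energy above the minimum at the reactant end of the path at ωB97M-V/def2-TZVP//B3LYP-D3(BJ)/def2-SVP in the gas phase.

Now the level. I hold the geometries fixed and change the energy method. On the geometries optimised at B3LYP-D3(BJ)/def2-SVP, the saddle point's and those of the minima on both sides, the barrier in electronic energy above the reactant at its lowest located minimum in the gas phase comes to 18.2 kcal/mol at B3LYP-D3(BJ)/def2-SVP, 19.3 kcal/mol at B3LYP-D3(BJ)/def2-TZVP, 25.7 kcal/mol at ωB97X-D/def2-SVP, 27.2 kcal/mol at ωB97X-D/def2-TZVP and 27.1 kcal/mol at ωB97M-V/def2-TZVP. I measure each shift against the geometry's own level, one at a time. Going from B3LYP-D3(BJ)/def2-SVP to B3LYP-D3(BJ)/def2-TZVP//B3LYP-D3(BJ)/def2-SVP, in electronic energy in the gas phase, raises the barrier, counted from the reactant at its lowest located minimum, by 1.1 kcal/mol. Next in line, going from B3LYP-D3(BJ)/def2-SVP to ωB97X-D/def2-SVP//B3LYP-D3(BJ)/def2-SVP, in electronic energy in the gas phase, raises the barrier, counted from the reactant at its lowest located minimum, by 7.5 kcal/mol. The third I take the same way: going from B3LYP-D3(BJ)/def2-SVP to ωB97X-D/def2-TZVP//B3LYP-D3(BJ)/def2-SVP, in electronic energy in the gas phase, raises the barrier, counted from the reactant at its lowest located minimum, by 9.0 kcal/mol.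

Now the medium. Does a continuum around the molecule move the count? The barrier, counted from the reactant at its lowest located minimum, moves by 0.6 kcal/mol on the way from the gas phase into a conductor-like polarizable continuum model of acetonitrile, at B3LYP-D3(BJ)/def2-SVP, in electronic energy: the two values count as about the same. Changing the model, the barrier, counted from the reactant at its lowest located minimum, moves by 0.2 kcal/mol on the way from the gas phase into the SMD (solvation model based on density) continuum model of acetonitrile, at B3LYP-D3(BJ)/def2-SVP, in electronic energy: the two values count as about the same. Turning to the other solvent, the barrier, counted from the reactant at its lowest located minimum, moves by 0.4 kcal/mol on the way from the gas phase into a conductor-like polarizable continuum model of toluene, at B3LYP-D3(BJ)/def2-SVP, in electronic energy: the two values count as about the same. Changing the model there too, the barrier, counted from the reactant at its lowest located minimum, moves by 0.3 kcal/mol on the way from the gas phase into the SMD (solvation model based on density) continuum model of toluene, at B3LYP-D3(BJ)/def2-SVP, in electronic energy: the two values count as about the same.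

That leaves the end of the path. The step has a reaction energy of -5.1 kcal/mol in electronic energy between the minima at the two ends of the path at B3LYP-D3(BJ)/def2-SVP in the gas phase. It also has a reaction energy of 0.6 kcal/mol in electronic energy between the minima at the two ends of the path at ωB97M-V/def2-TZVP//B3LYP-D3(BJ)/def2-SVP in the gas phase.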